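The bonds to be made in `CC[C:6]#[N+:9][CH2-:1].CS[CH:8]=[CH2:4]>>CC[C:6]1=[N:9][CH2:1][CH2:4][C@H:8]1SC` are C6-C8 and C1-C4, and C8-C4 drops to a single bond. The step drawn here, read from left to right, is a 1,3-dipolar cycloaddition of a nitrile ylide to an alkene. The nitrile ylide `[CH2-:1][N+:9]#[C:6]CC` carries an ethyl group on C6, a triple bond from C6 to N9 with the formal positive charge on N9, and a methylene end, C1, with the formal negative charge. The alkene `[CH2:4]=[CH:8]SC` is methyl vinyl sulfide: C8 bears the methylthio group and one hydrogen, and C4 is a terminal methylene. The product `CC[C:6]1=[N:9][CH2:1][CH2:4][C@H:8]1SC` holds a new five-membered ring of C6, N9, C1, C4 and C8 and has no formal charges; C6 bears the ethyl group and is doubly bonded to N9, and C8, now a stereocentre, bears the methylthio group. Electronic energies in the gas phase, barriers from the separated molecules; both levels on geometries from B3LYP-D3(BJ)/def2-SVP. From B3LYP-D3(BJ)/def2-SVP to B3LYP-D3(BJ)/def2-TZVP this step's barrier goes from 4.2 kcal/mol to 6.4 kcal/mol: by +2.2 kcal/mol. In its class 250 steps are computed alike, median move +1.9 kcal/mol; between +1.4 kcal/mol and +2.6 kcal/mol fall eight of ten moves: this step lies inside that span. The rule to carry over to a next step of this class computed alike: barrier at B3LYP-D3(BJ)/def2-SVP plus the class's median gives the barrier at B3LYP-D3(BJ)/def2-TZVP, within 0.7 kcal/mol for eight of ten or more of the steps counted. With nothing added this step's barriers at B3LYP-D3(BJ)/def2-SVP and at B3LYP-D3(BJ)/def2-TZVP lie 2.2 kcal/mol apart; adding the median gives 6.1 kcal/mol and leaves 0.3 kcal/mol: within the allowance. This step is itself among the 250 steps counted.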